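`CC(C)[C:8]#[N+:4][O-:2].COC[C:3]#[CH:5]`

Five atoms make up the ring in which the bonds change: C8, N4 and O2 from one reactant, C3 and C5 from the other. The reaction as drawn is `CC(C)[C:8]#[N+:4][O-:2].COC[C:3]#[CH:5]>>COC[c:3]1[c:8](C(C)C)[n:4][o:2][cH:5]1`. As drawn, from left to right, this step is a 1,3-dipolar cycloaddition of a nitrile oxide to an alkyne.

The reactant `CC(C)[C:8]#[N+:4][O-:2]` has C8 bonded to N4 by a triple bond and N4 bonded to O2 by a single bond; N4 carries the formal positive charge, O2 the formal negative charge, and C8 bears an isopropyl group. The reactant `[CH:5]#[C:3]COC` has a triple bond between C3 and C5. C5 is the terminal carbon and carries a hydrogen, while C3 bears the methoxymethyl group. The product `COC[c:3]1[cH:5][o:2][n:4][c:8]1C(C)C` holds a five-membered ring, with the isopropyl group on C8, the methoxymethyl group on C3 and the hydrogen still on C5. Going round that ring, C3 is joined to C8, C8 to N4, N4 to O2, O2 to C5 and C5 back to C3. Two bonds form: C8-C3 joins the two carbons that bear the substituents, and O2-C5 closes the ring at the terminal carbon. C8-N4 and C3-C5, each drawn as a triple bond in the reactants, are ring bonds of the product. The formal charges on N4 and O2 are gone from the product as drawn.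

The drawings leave open where the transition state lies, how high it stands and how far the forming bonds have come there. What follows is electronic energy at B3LYP-D3(BJ)/def2-SVP in the gas phase wherever nothing else is named, with each barrier counted from the complex of the two partners. The bond orders are of Wiberg's kind, in the IAO basis. The path runs in one stage.

Where on the path does the transition state lie? The transition state comes at 27% of the stretch of the path in which the bonds change. How high does it stand? The calculation gives a 16.7 kcal/mol barrier in electronic energy above the complex of the two partners at B3LYP-D3(BJ)/def2-SVP in the gas phase. Beside that figure stands a 19.3 kcal/mol barrier in electronic energy above the complex of the two partners at ωB97M-V/def2-TZVP//B3LYP-D3(BJ)/def2-SVP in the gas phase. How far have the two forming bonds come there? The two forming bonds have made 20% of their change in bond order at the transition state, on average: by that measure (under 40% early, over 60% late) it is early; where it lies on the way, in per cent of the stretch, is another measure.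

Among the atoms themselves, the pairs to look at are C8 with C3 and O2 with C5. 27% into the stretch of the path in which the bonds change, the electronic energy at B3LYP-D3(BJ)/def2-SVP in the gas phase stands at 16.7 kcal/mol above the complex of the two partners; C8-C3 is 2.25 Å long (bond order 0.26), O2-C5 is 2.26 Å long (0.23). Then C8-C3 and O2-C5 are the bonds to look at again. 73% into that stretch the energy stands at -24.3 kcal/mol; C8-C3 is 1.69 Å long (bond order 0.94), O2-C5 is 1.78 Å long (0.81). The point at 73% of that stretch is not the path's end: its energy stands 50.1 kcal/mol above the minimum at the product end of the path. The step has a -74.4 kcal/mol reaction energy in electronic energy between the minima at the two ends of the path at B3LYP-D3(BJ)/def2-SVP in the gas phase.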